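Let us put the step on the board: `c1cncc([C:8]([CH:4]=[C:10]=[O:9])=[O:5])c1.[CH:6]#[CH:1]>>c1cncc(-[c:8]2[cH:4][c:10](=[O:9])[cH:1][cH:6][o:5]2)c1`. The forecaster thought first of a four-atom unit running from O5 through C8 and C4 to C10, with C1 and C6 as the two-atom component. As drawn, from left to right, this step is a [4+2] cycloaddition of an alpha-oxoketene with an alkyne to a 4H-pyran-4-one. Partner A is `[O:9]=[C:10]=[CH:4][C:8](=[O:5])c1cccnc1`, which bears C4, O5, C8, O9 and C10, and partner B is `[CH:6]#[CH:1]`, which bears C1 and C6.

Before we go on, let us read what the drawing itself gives us. Two bonds form, O5-C6 and C10-C1. The product as drawn, `[O:9]=[c:10]1[cH:1][cH:6][o:5][c:8](-c2cccnc2)[cH:4]1`, holds a six-membered ring, and a pyridine ring hangs on that ring by a single bond. C10 keeps O9 as a carbonyl oxygen, and C8 carries the pyridine ring on both sides of the arrow.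

Now let us follow the forecaster from these structures. The forecaster reasoned that O9 and the ketone at C8 would make C10 strongly electrophilic. It expected the alkyne pi system to attack there and C10-C1 to lead. The forecaster judged O5 to be a weak nucleophile. Its bond to C6 should form from farther out, and the oxygen-carbon distance should stand well beyond the carbon-carbon distance. The transition state should therefore be markedly asynchronous. The forecaster reasoned that partner B would bring no donor group to feed C10. It expected the linear geometry of partner B to have to bend. Those costs should appear in the barrier. The forecaster reasoned that the leading bond would be well formed and that the lagging one would hardly have begun. It expected the average of the two to give a central transition state. The forecaster concluded with one figure for the barrier above the complex and one figure for each forming bond.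

Let us turn to the calculation. Along the path the bonds change in one stage. How close are the reacting atoms at the saddle point? The optimised structure has an O5-C6 distance of 2.18 Å at the transition state. The forecast of 2.50 Å for O5-C6 was 0.32 Å too long. Now the carbon-carbon contact: the computed saddle point has a C10-C1 distance of 2.08 Å. For this bond, the forecast of 2.05 Å for C10-C1 was 0.03 Å too short, which counts as a hit. At the opposite end, the calculation has an O5-C6 distance of 1.35 Å at the product end of the path and a C10-C1 distance of 1.47 Å.

We want a second measure beside the distances. By bond order is meant the Wiberg bond order in the IAO basis, by charge the IAO charge, at B3LYP-D3(BJ)/def2-SVP. The saddle point shows an O5-C6 bond order of 0.19 at the transition state and a C10-C1 bond order of 0.33. What about the framework that carries these two contacts? Inside partner A the same structure has a C8-C4 bond order of 1.22, an O5-C8 bond order of 1.57 and a C4-C10 bond order of 1.43. The ketene end has an O9-C10 bond order of 1.96, and partner B has a C6-C1 bond order of 2.55. Back on the two forming bonds, we can put their progress on the board: O5-C6 stands at 16% of its change in bond order, and C10-C1 stands at 31% of its change in bond order. On average the two forming bonds stand at 24% of their change in bond order. The blind forecast that the transition state would be central does not hold: the saddle point is early.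

Now the charges, taken molecule by molecule. Partner A has taken up 0.13 e of charge at the transition state, and partner B has given up 0.13 e of charge at the transition state. On one carbon of the alkyne we start from a charge of -0.20 e on C6 at the reactant end of the path and reach a charge of -0.04 e on C6 at the transition state. The other carbon starts from a charge of -0.21 e on C1 at the reactant end of the path and reaches a charge of -0.25 e on C1 at the transition state.

That leaves the energies. What follows is free energy (low modes after Grimme, 1 atm) at ωB97M-V/def2-TZVP on geometries from B3LYP-D3(BJ)/def2-SVP in the gas phase wherever nothing else is named, with each barrier counted from the complex of the two partners. Over the whole step the calculation has a -45.2 kcal/mol reaction energy in free energy (low modes after Grimme, 1 atm) between the minima at the two ends of the path at ωB97M-V/def2-TZVP//B3LYP-D3(BJ)/def2-SVP in the gas phase. What does reaching the saddle point cost each molecule? The electronic distortion energy of partner B at B3LYP-D3(BJ)/def2-SVP in the gas phase, 7.9 kcal/mol, is smaller than that of partner A, 16.1 kcal/mol. Last comes the barrier above the complex of the two partners. On the geometries optimised at B3LYP-D3(BJ)/def2-SVP, the saddle point's and those of the minima on both sides, the barrier in free energy (low modes after Grimme, 1 atm) above the complex of the two partners in the gas phase comes to 22.2 kcal/mol at B3LYP-D3(BJ)/def2-SVP, 21.3 kcal/mol at PBE0-D3(BJ)/def2-SVP, 22.4 kcal/mol at PBE0-D3(BJ)/def2-TZVP, 26.8 kcal/mol at ωB97X-D/def2-SVP and 28.2 kcal/mol at ωB97M-V/def2-TZVP. The blind forecast of 26.0 kcal/mol for the barrier in free energy (low modes after Grimme, 1 atm) above the complex of the two partners at ωB97M-V/def2-TZVP//B3LYP-D3(BJ)/def2-SVP in the gas phase was 2.2 kcal/mol too low.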